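Look at what the drawing puts on the reacting atoms: `[N+](c1ccc(cc1)-c1nc(on1)[C:9]([C@H](c1sccn1)O)=[CH2:5])(=O)[O-].C1CC[CH:4]CC1>>C1C[CH:4]([CH2:5][C:9](c2nc(-c3ccc(cc3)[N+]([O-])=O)no2)[C@@H](O)c2nccs2)CCC1`. C4 is the radical carbon of a six-membered ring. C5 is a methylene end, double-bonded to C9. C9 carries two groups: a five-membered ring with two nitrogens and one oxygen, which holds a nitrophenyl group, and a carbon with a hydroxyl group and a thiazole ring. Which bonds change? C5-C4 forms, and C5-C9 drops to a single bond. What happens here is an attack of a carbon radical on the methylene carbon of a vinyl arene.

What would you predict from the structures alone? The forecaster judged the cyclohexyl radical to be nucleophilic. It reasoned that the oxadiazole ring would act as an acceptor, giving a polar match with the radical. The nitrophenyl group should deplete that ring further. That match and a delocalised radical on C9 should keep the barrier low. The forecaster argued that contacts between the partners would be partly lost at the saddle point, and that this would add to the barrier. Trading a pi bond for a sigma bond should release much energy, so the transition state should be early. The forecaster expected C5-C4 to be long there, and the acceptor should keep it so.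

Take the transition state and its forming bond: the computed structure has a C5-C4 distance of 2.35 Å in the transition state. The forecast of 2.31 Å for C5-C4 ended up 0.04 Å too short. In the product you find C5-C4 measuring 1.56 Å in the path's last minimum. And C5-C9? The calculation yields C5-C9 measuring 1.33 Å in the path's first minimum, C5-C9 at 1.36 Å at the saddle and C5-C9 at 1.49 Å at the path's end.

How high does the barrier lie? Now the energies: the scale is gas-phase electronic energy, from the partners' complex. The origin of the energies and coordinates is the neural network potential OrbMol v2. For this step you get a barrier that comes to 2.1 kcal/mol. The blind guess of 6.5 kcal/mol for the barrier turned out 4.4 kcal/mol too high. Where does the step finish? Here you have a reaction energy that comes to -28.0 kcal/mol from start to end of the path. The start is one located arrangement of the partners, in one conformer, which need not be the lowest. The potential imitates ωB97M-V with def2-TZVPD.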